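`C=[C:4]=[CH:3]C.C[C:7](N)=[O:6]`

Let us stay at the board a moment with the two drawings and ask what somebody with no computer would make of them. The forecaster thought at once of a four-centre closure and expected poor orbital overlap along such a path. It reasoned that the amino group on C7 pushes electron density into the carbonyl group, so that C7 would be a weaker electrophile toward the allene. The forecaster argued that the methyl group on C3 would get in the way of the approaching oxygen. The forecaster concluded that the barrier should be high for a thermal reaction, and it committed to one value for it.

On geometry, the forecaster judged C7 and C4 to be the two most reactive ends, so it expected C7-C4 to be the shorter of the two contacts at the transition state. It reasoned that an amide oxygen would be a weak nucleophile toward a substituted allene terminus, so that O6-C3 should be the longer contact. The forecaster pictured both new bonds partly made and both pi systems partly used up, and it guessed a central transition state.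

Now we name our pieces of chalk properly: partner A is `C=[C:4]=[CH:3]C`, which bears C3 and C4, and partner B is `C[C:7](N)=[O:6]`, which bears O6 and C7. From the drawings alone we can say this. C7-C4 forms and O6-C3 forms, and the product `C=[C:4]1[C@@H:3](C)[O:6][C@@:7]1(C)N` is an oxetane, a ring of four atoms as drawn, with the methylene end of the allene left outside it as a double bond. C3-C4 drops to a single bond, and C7-O6 drops to a single bond as well. At the saddle point the reacting atoms form a ring of four atoms, and the path runs in one stage.

We begin with the geometry. The optimised saddle point has a C7-C4 distance of 2.14 Å at the transition state. On this carbon-carbon contact, the forecast of 2.10 Å for C7-C4 was 0.04 Å too short, which counts as a hit. Across the ring we find an O6-C3 distance of 1.93 Å. The forecast of 2.30 Å for O6-C3 was 0.37 Å too long. The guess that C7-C4 would be the shorter of the two contacts does not hold. For scale, the finished ring has a C7-C4 distance of 1.53 Å at the product end of the path and an O6-C3 distance of 1.45 Å.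

Next we turn to the energy of this geometry, and we need a convention for that: barriers are counted from the complex of the two partners; unless something else is named they are given in electronic energy, in the gas phase, at ωB97M-V/def2-TZVP//B3LYP-D3(BJ)/def2-SVP. Bending the allene into its shape at the saddle point takes an electronic distortion energy of partner A of 23.5 kcal/mol at B3LYP-D3(BJ)/def2-SVP in the gas phase. Reshaping the amide takes an electronic distortion energy of partner B of 15.6 kcal/mol at B3LYP-D3(BJ)/def2-SVP in the gas phase. Then the three functionals side by side: keeping the structures of the saddle point and of the minima on both sides as B3LYP-D3(BJ)/def2-SVP gave them, the barrier in electronic energy above the complex of the two partners in the gas phase is 61.7 kcal/mol at B3LYP-D3(BJ)/def2-SVP, 65.8 kcal/mol at M06-2X/def2-TZVP and 63.2 kcal/mol at ωB97M-V/def2-TZVP. The value we carry forward is a barrier in electronic energy above the complex of the two partners at ωB97M-V/def2-TZVP//B3LYP-D3(BJ)/def2-SVP in the gas phase that comes to 63.2 kcal/mol. As to its height, the blind forecast of 40.0 kcal/mol for the barrier in electronic energy above the complex of the two partners at ωB97M-V/def2-TZVP//B3LYP-D3(BJ)/def2-SVP in the gas phase was 23.2 kcal/mol too low. The two ends of the path are separated by a reaction energy of 2.0 kcal/mol in electronic energy between the minima at the two ends of the path at ωB97M-V/def2-TZVP//B3LYP-D3(BJ)/def2-SVP in the gas phase.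

What remains is where along the path the saddle point lies, and for that we count electrons in bonds; by bond order is meant the Wiberg bond order in the IAO basis, by charge the IAO charge, at B3LYP-D3(BJ)/def2-SVP. The new bonds show a C7-C4 bond order of 0.30 at the transition state and an O6-C3 bond order of 0.37. The two old pi bonds show a C3-C4 bond order of 1.28 and a C7-O6 bond order of 1.21. In terms of progress, the two forming bonds have made 36% of their change in bond order on average. On the position of the transition state, the blind forecast that the transition state would be central does not hold: the saddle point is early.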